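Which bonds have to be made and which have to be broken in the step `COC(OC)c1cccc(-[c:4]2[n:5][s:8][c:9](=O)[o:3]2)c1>>COC(OC)c1cccc([C:4]#[N+:5][S-:8])c1.O=[C:9]=[O:3]`?

Two bonds have to break, C4-O3 and S8-C9. As drawn, from left to right, this step is a loss of carbon dioxide from a 1,3,4-oxathiazol-2-one to a nitrile sulfide. The reactant, `COC(OC)c1cccc(-[c:4]2[n:5][s:8][c:9](=O)[o:3]2)c1`, is a benzene ring with two groups meta to each other: a dimethoxymethyl group and a five-membered heterocycle. Walk round that heterocycle from the carbon attached to the benzene ring: C4 carries the benzene ring and is bonded to N5 and O3, N5 is bonded to S8, S8 is bonded to C9, and C9 closes the ring to O3 and carries a carbonyl oxygen outside the ring. None of C4, N5, S8, C9 and O3 bears a hydrogen.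

On the product side there are two molecules. O3 leaves C4 and C9 leaves S8, and these two atoms, with the carbonyl oxygen, make up the carbon dioxide, `O=[C:9]=[O:3]`. C9-O3 rises to a double bond there. No bond joins a pair of atoms that stood apart in the reactant. The other product is the nitrile sulfide, `COC(OC)c1cccc([C:4]#[N+:5][S-:8])c1`, in which the benzene ring on C4 now ends in an open chain of C4, N5 and S8. C4-N5 is drawn as a triple bond in this molecule. N5 carries a formal positive charge and S8, bonded to N5 alone, a formal negative charge.

One set of geometries, optimised at B3LYP-D3(BJ)/def2-SVP, serves both levels; by reaction energy is meant the difference between the separate, relaxed molecules of the two sides; the comparison is of electronic energies in the gas phase. This step's reaction energy is 14.4 kcal/mol at B3LYP-D3(BJ)/def2-SVP and 21.6 kcal/mol at ωB97M-V/def2-TZVP: the reaction energy shifts by +7.2 kcal/mol. Over 261 counted steps of this class, the median shift is +7.5 kcal/mol and eight of ten fall between +6.1 kcal/mol and +9.0 kcal/mol; this step, one of those counted, lies inside that span. For a further step in this class, the estimate of the reaction energy at ωB97M-V/def2-TZVP is the value at B3LYP-D3(BJ)/def2-SVP plus 7.5 kcal/mol, allowing 1.5 kcal/mol (how far the span above reaches from its median); what the margin covers is the shift's spread among the counted steps, not the error of either level. For this step the rule yields 14.4 kcal/mol plus 7.5 kcal/mol, that is 21.9 kcal/mol; the calculation at ωB97M-V/def2-TZVP has 21.6 kcal/mol, a gap of 0.3 kcal/mol, inside the margin.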